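In `C[BH-:5](C)/[O+:1]=[CH:9]/Cc1ccccc1F>>C[B:5](C)[O:1][CH2:9]Cc1ccccc1F`, two methyl groups and the hydrogen H5 sit on the boron B5, while one hydrogen and a methylene group sit on the carbon C9. The methylene group links C9 to a benzene ring, and the ring carbon next to the point of attachment bears a fluorine atom. The reactant is the Lewis adduct of dimethylborane and an aldehyde: its carbonyl oxygen O1 is doubly bonded to C9 and singly bonded to B5. As drawn, the adduct carries a formal negative charge on B5 and a formal positive charge on O1. The atoms B5, O1 and C9 form a three-atom chain, and H5 stands on its boron end. In this step, H5 shifts from the boron end of the chain to the carbon end: B5-H5 breaks and H5-C9 forms, and C9-O1 drops to a single bond. What is new in the product, an alkoxydimethylborane, is a second hydrogen on C9, namely H5, and a three-coordinate B5 that bears two methyl groups and O1; B5 and O1 are neutral as drawn.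

Of this reaction's class 44 reactions are computed by us and summarised on a card (the numbers of one class's reactions, counted together); each is, as drawn, a hydride shift from boron to carbon in the Lewis adduct of a borane and a carbonyl compound; they all start from the adduct of an aldehyde whose formyl group stands on a CH2 group, and borane or dimethylborane, and have their barrier counted from that adduct, not from the free reactants. The level is ωB97M-V/def2-TZVP//B3LYP-D3(BJ)/def2-SVP in the gas phase, the energies are electronic, and a barrier counts from the minimum at the reactant end of the path. From 9.7 kcal/mol to 14.0 kcal/mol run the middle eight tenths of the card's barriers; the median of all is 12.6 kcal/mol. With each member left out in turn, the median of the others misses its barrier by 1.6 kcal/mol on the mean and comes within two kcal/mol for 73% of them. Without this reaction in the count the card's median, its estimate, is 12.6 kcal/mol. Calculated, this reaction's barrier is 9.6 kcal/mol. This barrier lies at the lower edge of the span in which eight of ten of the card's barriers lie, within 0.1 kcal/mol of that end. Estimate and calculation lie 3.0 kcal/mol apart, the estimate too high; on the mean the card errs by 1.6 kcal/mol, so this miss is the larger. At the saddle point, H5-C9 spans 1.92 Å to 2.12 Å over the card's middle eight tenths, is estimated at 2.05 Å and calculated at 1.92 Å; B5-H5 spans 1.24 Å to 1.26 Å over the card's middle eight tenths, is estimated at 1.25 Å and calculated at 1.25 Å.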